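Take the step as drawn, `CC[N-:6]/[N+:9](C)=[N:1]/C.FC[C:3]#[CH:5]>>CC[N:6]1[N:9](C)[N:1](C)[CH:5]=[C:3]1CF`, and look at the groups on the reacting atoms. N6 carries an ethyl group and a formal negative charge. N9 carries a methyl group and a formal positive charge, and N1 carries a methyl group. On the other molecule, C3 carries the fluoromethyl group and C5 carries a hydrogen.

What must change? N1-C5 forms and N6-C3 forms. C5-C3 drops to a double bond, and N1-N9 drops to a single bond. The product ring has five atoms: N1, N9, N6, C3 and C5.

As drawn, from left to right, this step is a 1,3-dipolar cycloaddition of an azimine to an alkyne.

What would you predict from the structures alone? The forecaster reasoned that the alkyl groups would make the dipole a donor into the empty pi orbital of the alkyne. It reasoned that the fluoromethyl group should make the alkyne a somewhat better acceptor. The forecaster judged the dipole poorly stabilized, and it reasoned that bending into the cyclic transition state should cost little. The forecaster also expected energy to be released because two sigma bonds would replace one pi bond of the alkyne.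

How high is the climb? Before you read any figure, fix the convention: what follows is electronic energy at ωB97M-V/def2-TZVP on geometries from B3LYP-D3(BJ)/def2-SVP in the gas phase wherever nothing else is named, with each barrier counted from the separated molecules. For this step the calculation gives a 23.8 kcal/mol barrier in electronic energy above the separated molecules at ωB97M-V/def2-TZVP//B3LYP-D3(BJ)/def2-SVP in the gas phase. The blind forecast of 11.0 kcal/mol for the barrier in electronic energy above the separated molecules at ωB97M-V/def2-TZVP//B3LYP-D3(BJ)/def2-SVP in the gas phase was 12.8 kcal/mol too low.

Now walk through the kinds of energy. Next in line stands a 24.9 kcal/mol barrier in electronic energy with zero-point energy above the separated molecules at ωB97M-V/def2-TZVP//B3LYP-D3(BJ)/def2-SVP in the gas phase. Then you reach a 24.5 kcal/mol barrier in enthalpy above the separated molecules at ωB97M-V/def2-TZVP//B3LYP-D3(BJ)/def2-SVP in the gas phase.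

What is the free energy of activation? It is the gap between the saddle point and the starting state that enters a rate constant. Here you meet a 37.5 kcal/mol barrier in free energy (harmonic, 1 atm) above the separated molecules at ωB97M-V/def2-TZVP//B3LYP-D3(BJ)/def2-SVP in the gas phase. A different treatment of the low modes brings a 37.9 kcal/mol barrier in free energy (low modes after Grimme, 1 atm) above the separated molecules at ωB97M-V/def2-TZVP//B3LYP-D3(BJ)/def2-SVP in the gas phase. A change of standard state brings a 36.0 kcal/mol barrier in free energy (low modes after Grimme, 1 M) above the separated molecules at ωB97M-V/def2-TZVP//B3LYP-D3(BJ)/def2-SVP in the gas phase.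

Where do you start counting? Up to now every barrier started from the separated molecules. Start from the complex instead, and you find a 16.4 kcal/mol barrier in electronic energy above the complex of the two partners at ωB97M-V/def2-TZVP//B3LYP-D3(BJ)/def2-SVP in the gas phase. From that same zero the path also has an 18.2 kcal/mol barrier in free energy (low modes after Grimme, 1 atm) above the complex of the two partners at ωB97M-V/def2-TZVP//B3LYP-D3(BJ)/def2-SVP in the gas phase.

Where does the step lead? The path has a reaction energy in electronic energy between the minima at the two ends of the path at ωB97M-V/def2-TZVP//B3LYP-D3(BJ)/def2-SVP in the gas phase that comes to -49.0 kcal/mol. The molecules have a reaction energy in electronic energy between the separate, relaxed molecules of the two sides at ωB97M-V/def2-TZVP//B3LYP-D3(BJ)/def2-SVP in the gas phase that comes to -57.3 kcal/mol. The blind forecast of -48.0 kcal/mol for the reaction energy in electronic energy between the separate, relaxed molecules of the two sides at ωB97M-V/def2-TZVP//B3LYP-D3(BJ)/def2-SVP in the gas phase was 9.3 kcal/mol too high.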